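How high is the barrier of this step, when one saddle point can be quoted as several numbers?

Start with the ring of atoms in which the bonds change, and with the reaction as drawn: `CC[C:5]([CH:8]=[CH2:9])=[CH2:4].c1cc(C[CH:6]=[O:1])co1>>CC[C:5]1=[CH:8][CH2:9][O:1][C@H:6](Cc2ccoc2)[CH2:4]1`. At the transition state six reacting atoms make up that ring: C4, C5, C8, C9, O1 and C6. Its shape is exo. As drawn, from left to right, this step is a hetero-Diels-Alder reaction of a diene with a heterodienophile. Two bonds form, C4-C6 and C9-O1. C5-C8 rises to a double bond, while C4-C5, C8-C9 and C6-O1 each drop to a single bond.

So what does reaching that ring cost, and how does the number move with the kind of energy and with the starting point? We need a convention first: the level is ωB97M-V/def2-TZVP//B3LYP-D3(BJ)/def2-SVP in the gas phase, the energies are given in electronic energy and a barrier is counted from the separated molecules, unless something else is named. On that footing the calculation gives a barrier of 24.2 kcal/mol in electronic energy above the separated molecules at ωB97M-V/def2-TZVP//B3LYP-D3(BJ)/def2-SVP in the gas phase.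

Now walk through the kinds of energy, one at a time. Next comes a barrier of 26.2 kcal/mol in electronic energy with zero-point energy above the separated molecules at ωB97M-V/def2-TZVP//B3LYP-D3(BJ)/def2-SVP in the gas phase. The same saddle point then carries a barrier of 25.4 kcal/mol in enthalpy above the separated molecules at ωB97M-V/def2-TZVP//B3LYP-D3(BJ)/def2-SVP in the gas phase. In free energy it stands at a barrier of 39.2 kcal/mol in free energy (harmonic, 1 atm) above the separated molecules at ωB97M-V/def2-TZVP//B3LYP-D3(BJ)/def2-SVP in the gas phase.

The treatment of low modes after Grimme gives each vibration an entropy between that of a harmonic oscillator and that of a free rotor, closer to the rotor the softer the vibration, while zero-point energy and enthalpy stay harmonic. With it, the saddle point carries a barrier of 40.3 kcal/mol in free energy (low modes after Grimme, 1 atm) above the separated molecules at ωB97M-V/def2-TZVP//B3LYP-D3(BJ)/def2-SVP in the gas phase. The standard state comes next, and the two treatments give a barrier of 37.3 kcal/mol in free energy (harmonic, 1 M) above the separated molecules at ωB97M-V/def2-TZVP//B3LYP-D3(BJ)/def2-SVP in the gas phase and a barrier of 38.4 kcal/mol in free energy (low modes after Grimme, 1 M) above the separated molecules at ωB97M-V/def2-TZVP//B3LYP-D3(BJ)/def2-SVP in the gas phase.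

From where is the barrier counted? The two partners also form a complex, and that minimum is a second zero. How far apart do the two zeros lie? Counted from the complex of the two partners the barrier in electronic energy at B3LYP-D3(BJ)/def2-SVP in the gas phase is 4.2 kcal/mol higher than counted from the separated molecules. One caution: in a basis of this size each partner borrows the other's basis functions once the two are close, which lowers the complex and the transition state by a few kcal/mol against the separated molecules (basis-set superposition). Now return to the saddle point itself and take that second zero. There the calculation places a barrier of 27.2 kcal/mol in electronic energy above the complex of the two partners at ωB97M-V/def2-TZVP//B3LYP-D3(BJ)/def2-SVP in the gas phase.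

Where does the step lead? The path has a reaction energy that comes to -24.2 kcal/mol in electronic energy between the minima at the two ends of the path at B3LYP-D3(BJ)/def2-SVP in the gas phase. It also has a reaction energy that comes to -25.5 kcal/mol in electronic energy between the minima at the two ends of the path at ωB97M-V/def2-TZVP//B3LYP-D3(BJ)/def2-SVP in the gas phase.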